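What does the barrier of this step come to in two kinds of calculation, and what do I allow for on a next step of its class?

Start with the groups on the reacting atoms, which the drawing shows: `[H]/[N:1]=[C:9](/C)N.[H]/[N:8]=[C:6](/C)N>>C[C@:9]1(N)[NH:1][C@@:6](C)(N)[NH:8]1`. Steps of two public data sets, computed anew, with the same pattern of forming, breaking and order-changing bonds between the same elements make up its class.

Both reactants are one and the same molecule, an amidine, drawn twice with different labels. In the one, C9 carries a methyl group and an amino group and is doubly bonded to N1, and N1 carries one hydrogen. In the other, C6 carries a methyl group and an amino group and is doubly bonded to N8, and N8 carries one hydrogen. Each reacting carbon therefore has three neighbours as drawn, and each reacting nitrogen has two, one of them a hydrogen.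

Now pair the atoms across the two molecules. The nitrogen of each carbon-nitrogen double bond joins the carbon of the other molecule. N1 goes to C6, and the new bond C6-N1 forms. N8 goes to C9, and the new bond N8-C9 forms. Two bonds form and none breaks. C6-N8 drops to a single bond, and C9-N1 drops to a single bond. C6 and N8 stay joined, as do C9 and N1. Every hydrogen stays on the atom that carries it in the drawing. At the saddle point the reacting atoms form a ring of four atoms.

What is new in the product is a four-membered ring with C9, N1, C6 and N8 in turn, carbon and nitrogen alternating. Each ring carbon now bears a methyl group, an amino group and two ring nitrogens, and each ring nitrogen bears one hydrogen and two ring carbons.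

Electronic energies in the gas phase, barriers from the separated molecules; both levels on geometries from B3LYP-D3(BJ)/def2-SVP. 49.5 kcal/mol at M06-2X/def2-TZVP, 48.1 kcal/mol at ωB97M-V/def2-TZVP: this step's barrier moves by -1.4 kcal/mol between the two. In its class, 31 steps computed alike, the same change comes to -1.2 kcal/mol in the median and to between -1.6 kcal/mol and -0.9 kcal/mol in eight of ten: this step lies inside that span. For a next step of this class computed alike: add the class's median to the barrier at M06-2X/def2-TZVP and allow for 0.4 kcal/mol: in eight of ten or more of these steps the sum lay that near the barrier at ωB97M-V/def2-TZVP. On this step itself 49.5 kcal/mol with the median added gives 48.3 kcal/mol, 0.2 kcal/mol from the 48.1 kcal/mol at ωB97M-V/def2-TZVP: within that allowance; with nothing added the two barriers lie 1.4 kcal/mol apart; this step is itself among the 31 steps counted.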